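`FC(F)(F)[C:6]([CH:8]=[C:5]=[O:7])=[O:9].FC(F)(F)[C:10]#[CH:2]`

What happens to the barrier of this ring closure when the trifluoromethyl group on C6 gives way to an isopropoxy group?

Good question, and the drawing is the place to begin: `FC(F)(F)[C:6]([CH:8]=[C:5]=[O:7])=[O:9].FC(F)(F)[C:10]#[CH:2]>>FC(F)(F)[c:6]1[cH:8][c:5](=[O:7])[cH:2][c:10](C(F)(F)F)[o:9]1`. Follow the chain in the first molecule, from O9 through C6 and C8 to the ketene carbon C5. The alkyne brings C10 and C2. Two bonds form, O9-C10 and C5-C2. In one member the chain is `[O:7]=[C:5]=[CH:8][C:6](=[O:9])C(F)(F)F`, with a trifluoromethyl group on C6. In the other it is `CC(C)O[C:6](=[O:9])[CH:8]=[C:5]=[O:7]`, with an isopropoxy group on C6. The alkyne, `C#CC(F)(F)F`, stays the same in both. C6 stands at neither end of a new bond, but it is bonded directly to O9, which is one such end, and C8 links it to C5, the other.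

Before any numbers, consider what a forecaster made of these structures alone. The forecaster reasoned that the alkyne was electron-poor and that the ketene molecule would be the electrophilic partner. It judged the attack of C2 on C5 to matter most for the barrier. The forecaster expected the trifluoromethyl group to withdraw electron density and to make C5 more electrophilic. It expected the isopropoxy oxygen to donate its lone pair into the carbonyl, which would stabilize the reactant. The forecaster concluded that the trifluoromethyl member would have the lower barrier, and it guessed a size for the gap.

The level is ωB97M-V/def2-TZVP//B3LYP-D3(BJ)/def2-SVP in the gas phase and the energies are given in electronic energy, unless something else is named; a barrier is counted from the separated molecules. Take the ordering of the pair: the blind forecast that the trifluoromethyl member would have the lower barrier holds: the barrier in electronic energy above the separated molecules at ωB97M-V/def2-TZVP//B3LYP-D3(BJ)/def2-SVP in the gas phase for the isopropoxy member, 25.0 kcal/mol, is higher than that for the trifluoromethyl member, 22.8 kcal/mol. As for the size of the gap, the blind forecast of 3.0 kcal/mol for the gap by which the trifluoromethyl member would lie below the other, both barriers taken in electronic energy above the separated molecules at ωB97M-V/def2-TZVP//B3LYP-D3(BJ)/def2-SVP in the gas phase, came out 0.8 kcal/mol too large, which counts as a hit. In the calculation, the barrier in electronic energy above the separated molecules at ωB97M-V/def2-TZVP//B3LYP-D3(BJ)/def2-SVP in the gas phase of the isopropoxy member lies 2.2 kcal/mol above that of the trifluoromethyl member.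

Now let us look inside each transition state. By bond order is meant the Wiberg bond order in the IAO basis, by charge the IAO charge, at B3LYP-D3(BJ)/def2-SVP. Along the path, the transition state is early in both members. O9 is bonded to C6, the carbon that carries the changed group, so take the bond at O9 now. O9-C10 at the transition state of the trifluoromethyl member, 2.12 Å, is longer than that bond at the transition state of the isopropoxy member, 2.07 Å. Then comes C5-C2, with a C5-C2 distance of 2.14 Å at the transition state of the trifluoromethyl member and a C5-C2 distance of 2.17 Å at the transition state of the isopropoxy member. Turning to the two alkyne carbons, the two members are about the same in the charge on C10 and the charge on C2, all at the transition state. For the end of the step, look at the ring products, `[O:7]=[c:5]1[cH:8][c:6](C(F)(F)F)[o:9][c:10](C(F)(F)F)[cH:2]1` and `CC(C)O[c:6]1[cH:8][c:5](=[O:7])[cH:2][c:10](C(F)(F)F)[o:9]1`: the reaction energy in electronic energy between the separate, relaxed molecules of the two sides at ωB97M-V/def2-TZVP//B3LYP-D3(BJ)/def2-SVP in the gas phase for the isopropoxy member, -45.4 kcal/mol, is higher than that for the trifluoromethyl member, -58.3 kcal/mol. One atom remains, the oxygen beside the changed group. The charge on O9 at the transition state of the trifluoromethyl member, -0.39 e, is more positive than that at the transition state of the isopropoxy member, -0.45 e.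

Does the charge on O9 go along with the barrier in this pair?

In this pair the lower barrier in electronic energy above the separated molecules at ωB97M-V/def2-TZVP//B3LYP-D3(BJ)/def2-SVP in the gas phase goes with the less negative charge on O9 at the transition state.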